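`COC(=O)[C:2]1=[C:9](C2CC2)[N:7](C)[C:4](=[O:6])[C:5]1=[O:8]>>COC(=O)[C:2](/[C:9](C1CC1)=[N:7]/C)=[C:5]=[O:8].[C-:4]#[O+:6]`

`COC(=O)[C:2]1=[C:9](c2ccccc2F)[N:7](C)[C:4](=[O:6])[C:5]1=[O:8]>>COC(=O)[C:2](/[C:9](c1ccccc1F)=[N:7]/C)=[C:5]=[O:8].[C-:4]#[O+:6]`

Taken from left to right as drawn, each of the two reactions is a loss of carbon monoxide from a pyrrole-2,3-dione to an imidoylketene.

Both reactions start from the same core: a five-membered ring of C2, C9, N7, C4 and C5, with a methyl group on N7, a methyl ester on C2, and carbonyl oxygens O6 on C4 and O8 on C5. In the cyclopropyl member and in the 2-fluorophenyl member alike, that single ring compound stands on the left-hand side. On the right-hand side stand two molecules: the open-chain imidoylketene, and carbon monoxide, made of C4 and O6.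

Two ring bonds are gone, N7-C4 and C4-C5, and that opens the ring and removes C4 from it. The right-hand side joins no pair of labelled atoms that was unjoined on the left; its new features are multiple bonds in different places. N7-C9 rises to a double bond, which makes the imine. C2-C9 drops to a single bond. C5-C2 rises to a double bond, so C2, C5 and O8 form the ketene unit. C4-O6, double on the left, is triple on the right.

The one group that is changed sits on C9 on both sides: a cyclopropyl ring in the cyclopropyl member, a 2-fluorophenyl ring in the 2-fluorophenyl member. It therefore stands directly on an atom whose bonds change, N7-C9 and C2-C9, and C9 is next to N7, one end of the broken N7-C4 bond.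

A reaction energy is, for both members, the difference between the separate, relaxed molecules of the two sides, left-hand side subtracted from right-hand side; structures are not part of the comparison: reactants and products are those optimised at B3LYP-D3(BJ)/def2-SVP for both levels; reaction energies are ranked with their signs, the more negative being the lower, and not ranked at 1.0 kcal/mol or less apart; what is compared throughout is the electronic reaction energy in the gas phase.

For the reaction energy at B3LYP/def2-SVP the calculation returns 36.8 kcal/mol for the cyclopropyl member and 35.1 kcal/mol for the 2-fluorophenyl member; the two differ by 1.7 kcal/mol, with the 2-fluorophenyl member the lower.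

The reaction energies at B3LYP-D3(BJ)/def2-SVP are 40.8 kcal/mol (the cyclopropyl member) and 39.1 kcal/mol (the 2-fluorophenyl member); the two differ by 1.7 kcal/mol, with the 2-fluorophenyl member the lower.

On paper, the 2-fluorophenyl member's reaction forwards and the cyclopropyl member's backwards add up to an exchange, whose energy is the 2-fluorophenyl member's reaction energy less the cyclopropyl member's.

The step from B3LYP/def2-SVP to B3LYP-D3(BJ)/def2-SVP changes the reaction energy of the cyclopropyl member by +4.0 kcal/mol and that of the 2-fluorophenyl member by +4.0 kcal/mol: the difference stays at -1.7 kcal/mol, the same to the tenth.

In this class, where 252 pairs of 158 reactions are counted, by size, reaction energies shift by 4.0 kcal/mol in the median and differences change by 0.1 kcal/mol; eight in ten differences change by no more than 0.3 kcal/mol; of 201 pairs with a lower member at B3LYP/def2-SVP, that member is still the lower at B3LYP-D3(BJ)/def2-SVP in 194, the other one in none, and the call is too close in 7; this pair is one of the pairs counted for the class.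

For one more pair from the class, no correction is applied: the difference at B3LYP/def2-SVP is taken over at B3LYP-D3(BJ)/def2-SVP, and eight times out of ten that misses by 0.3 kcal/mol or less; the ranking is kept in 194 of 201 ranked pairs; for a single reaction energy the median shift is 4.0 kcal/mol: at least twice a difference's 0.1 kcal/mol; the accuracy of either level is not what these counts test.

The rule holds exactly here: the difference is the same to the tenth at both settings; the 2-fluorophenyl member stays the lower member, at B3LYP/def2-SVP and at B3LYP-D3(BJ)/def2-SVP.

How often such an estimate holds was counted on some computed cases of the class; for further cases it may hold less often.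

The reaction energies are better taken from ωB97M-V/def2-TZVP, which on the same geometries gives +30.1 kcal/mol for the cyclopropyl member and +28.4 kcal/mol for the 2-fluorophenyl member.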